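Which bonds have to be made and broken in `COC(=O)O[C@@H]1C[C@H:4]2[CH:6]=[CH:1][C@:9]1(C(=O)OC)[C:3](=O)[O:5]2>>COC(=O)O[C@@H]1C[CH:4]=[CH:6][CH:1]=[C:9]1C(=O)OC.O=[C:3]=[O:5]`?

As drawn, from left to right, this step is a retro-Diels-Alder loss of carbon dioxide from the bicyclic adduct of a 2-pyrone and an alkene.

Two bonds break: C9-C3 and C4-O5. No two atoms that stand apart in the reactant become bonded. The remaining changes lie in bonds that are already there: C9-C1 rises to a double bond, C6-C4 rises to a double bond, O5-C3 rises to a double bond, and C1-C6 drops to a single bond.

What is the framework that carries these bonds? The reactant `COC(=O)O[C@@H]1C[C@H:4]2[CH:6]=[CH:1][C@:9]1(C(=O)OC)[C:3](=O)[O:5]2` has a six-membered carbocycle made of C9, C1, C6, C4, a methylene carbon and a carbon that bears a methyl carbonate group. C4 and C9 are the bridgeheads of the bicycle. The two-atom bridge O5-C3 spans them and closes a lactone, with C3 also carrying a carbonyl oxygen. C1 and C6 form the carbon-carbon double bond of the reactant.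

What sits at the reacting atoms? C9 bears a methyl ester group and no hydrogen, and its fourth neighbour is the carbon with the methyl carbonate group. C4 bears one hydrogen and has the methylene carbon as its ring neighbour. C1 and C6 bear one hydrogen each. The carbon with the methyl carbonate group stands outside the labelled atoms and keeps its drawn configuration.

What comes out? One product is `O=[C:3]=[O:5]`, in which C3 holds O5 and the former carbonyl oxygen. The other is the cyclohexadiene `COC(=O)O[C@@H]1C[CH:4]=[CH:6][CH:1]=[C:9]1C(=O)OC`: its ring has lost the lactone bridge and carries two conjugated double bonds, with the methyl ester group on C9.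

In this class one molecule passes through the saddle point; level, geometries and harmonic frequencies: B3LYP-D3(BJ)/def2-SVP, gas phase; both barriers count from the reactant at its lowest located minimum.

Zero-point energy is what a molecule's vibrations keep at absolute zero; a barrier takes in its change from starting point to saddle point.

A correction of -2.5 kcal/mol leads from 28.6 kcal/mol in electronic energy to 26.1 kcal/mol with zero-point energy.

Over 59 counted reactions of the class: a median of -2.7 kcal/mol, -2.8 kcal/mol to -2.5 kcal/mol for four in five.

What to try on a further reaction of the class: take off 2.7 kcal/mol, allow a margin of 0.2 kcal/mol; at least four cases in five stayed inside that.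

Here: 25.9 kcal/mol with the median correction, 26.1 kcal/mol by the calculation: 0.2 kcal/mol apart, inside the margin.

How often such an estimate holds was counted on some computed cases of the class; for further cases it may hold less often.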